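One bond has to be made and one broken in `CC[C:8](=[O:3])/[C:9](OC(F)(F)F)=[C:4](/C)[O:1][SiH3:5]>>CC/[C:8]([O:3][SiH3:5])=[C:9](\OC(F)(F)F)[C:4](C)=[O:1]`: O3-Si5 forms and O1-Si5 breaks. As drawn, from left to right, this step is a 1,5-shift of a silyl group between the two oxygens of a silyl enol ether of a 1,3-dicarbonyl compound.

The reactant `CC[C:8](=[O:3])/[C:9](OC(F)(F)F)=[C:4](/C)[O:1][SiH3:5]` is a neutral, open-chain molecule, and the reacting atoms form a chain of five, running O1, C4, C9, C8, O3. At one end of that chain, O1 is bonded to C4 and to the silyl silicon Si5. At the other end, O3 is the carbonyl oxygen on C8 and is bonded to no other atom. The drawn reactant has two double bonds along the chain, O3-C8 and C9-C4, with C8-C9 and C4-O1 as single bonds. In the product `CC/[C:8]([O:3][SiH3:5])=[C:9](\OC(F)(F)F)[C:4](C)=[O:1]`, Si5 is bonded to O3 and O1 is the carbonyl oxygen on C4.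

Besides the bond that forms and the bond that breaks, four bonds of the chain change their order, and none of these four is made or broken outright. C8-C9 rises to a double bond. C4-O1 rises to a double bond. O3-C8 drops to a single bond. C9-C4 drops to a single bond. The reactant is thus a silyl enol ether at C4 and a ketone at C8, and the product is a ketone at C4 and a silyl enol ether at C8.

Three groups sit on the carbons of the chain, and their bonds to the chain stay as drawn on both sides. C8 bears an ethyl group. C4 bears a methyl group. C9, the middle carbon of the chain, bears a trifluoromethoxy group, joined to C9 through its oxygen. Reactant and product are isomers and two distinct compounds: the carbon of the silyl enol ether bears the methyl group in the reactant and the ethyl group in the product, and the ketone carbon bears the ethyl group in the reactant and the methyl group in the product. The migrating group is the parent silyl group, and Si5 carries three hydrogens on both sides of the arrow.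

At B3LYP-D3(BJ)/def2-SVP in the gas phase: electronic energies, counted from the minimum at the reactant end of the path; a bond's progress is the share made of its change in Wiberg bond order between the path's two ends. 5.6 kcal/mol up to the saddle point, +0.7 kcal/mol from end to end of the path. The saddle point in numbers: O3-Si5 1.90 Å (bond order 0.47) and O1-Si5 1.90 Å (bond order 0.47). There the two forming and breaking bonds have come 50% of their way on the mean; in its class, 31 steps computed alike, the median is 50% and eight of ten lie between 49% and 50%: this step lies at the upper edge of that span, within a point of its end. Of these steps the half with a reaction energy of +0.7 kcal/mol or under has its saddle points at a median of 49%, the other half at 50%: within a point of each other: in this class the two halves do not part; this step is of the less uphill half. Three classes computed alike, in the order of their median reaction energies, each with that median and with the median of how far the bonds have come at its saddle points: 214 steps of the kind a retro-Diels-Alder loss of dinitrogen from the bicyclic adduct of an azine and an alkene: -35.3 kcal/mol, 39%; 43 steps of the kind a 1,3-dipolar cycloaddition of a nitrile oxide to an imine: -33.2 kcal/mol, 24%; this step's own class, 31 steps: +0.7 kcal/mol, 50%. Within one point of the median of this step's class: there lie eight of ten or more of its steps, and so much a next step of the class has to allow for.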